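What can be read off the drawing before any energy is known? In `CS/[CH:6]=[CH:8]/[CH2:7][O:4][CH:9]=[CH2:1]` a methylthio group sits on C6, the outer carbon of the allyl part, and C6 is doubly bonded to C8. C8 is joined to the methylene carbon C7, which hangs on O4. On the other side of O4 stands a vinyl group, C9 and C1. On the way to `CS[C@H:6]([CH2:1][CH:9]=[O:4])[CH:8]=[CH2:7]` the bond C1-C6 forms and the bond O4-C7 breaks. The bond C9-O4 rises to a double bond, as does C7-C8, whereas C1-C9 drops to a single bond, and so does C8-C6. The six reacting atoms make a six-membered ring at the transition state, in the chair shape.

How high should the climb be? The forecaster reasoned that the sulfur lone pair on C6 would steady positive character growing there. It thought that this would help a charge-separated transition state, so it expected a barrier somewhat under that of the unsubstituted parent. For the reaction energy, the forecaster argued that the making of a carbonyl group should release energy, and that the loss of the conjugated vinyl sulfide should take a little of this back.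

Before a number can mean anything, its convention has to be known: the level is ωB97M-V/def2-TZVP//B3LYP-D3(BJ)/def2-SVP in the gas phase and the energies are given in electronic energy, unless something else is named; a barrier is counted from the reactant at its lowest located minimum. With that settled, the calculation finds a barrier in electronic energy above the reactant at its lowest located minimum at ωB97M-V/def2-TZVP//B3LYP-D3(BJ)/def2-SVP in the gas phase that comes to 33.0 kcal/mol. On this height, the blind forecast of 26.0 kcal/mol for the barrier in electronic energy above the reactant at its lowest located minimum at ωB97M-V/def2-TZVP//B3LYP-D3(BJ)/def2-SVP in the gas phase lies 7.0 kcal/mol under the calculated value. For the whole step the computed result is a -16.3 kcal/mol reaction energy in electronic energy between the separate, relaxed molecules of the two sides at ωB97M-V/def2-TZVP//B3LYP-D3(BJ)/def2-SVP in the gas phase. The blind forecast of -17.0 kcal/mol for the reaction energy in electronic energy between the separate, relaxed molecules of the two sides at ωB97M-V/def2-TZVP//B3LYP-D3(BJ)/def2-SVP in the gas phase lies 0.7 kcal/mol under the calculated value and counts as a hit.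

Is the electronic energy the only way to quote this saddle point? What does vibration do to it? Going from electronic energy to electronic energy with zero-point energy at B3LYP-D3(BJ)/def2-SVP in the gas phase lowers the barrier, counted from the reactant at its lowest located minimum, by 1.3 kcal/mol. With thermal terms, going from electronic energy to enthalpy at B3LYP-D3(BJ)/def2-SVP in the gas phase lowers the barrier, counted from the reactant at its lowest located minimum, by 1.8 kcal/mol.

The free energy of activation is the difference in free energy between the transition state and the starting point of the count. In the harmonic treatment the optimised structures yield a barrier in free energy (harmonic, 1 atm) above the reactant at its lowest located minimum at ωB97M-V/def2-TZVP//B3LYP-D3(BJ)/def2-SVP in the gas phase that comes to 33.4 kcal/mol. What of the softest vibrations? Treated after Grimme, they lead to a barrier in free energy (low modes after Grimme, 1 atm) above the reactant at its lowest located minimum at ωB97M-V/def2-TZVP//B3LYP-D3(BJ)/def2-SVP in the gas phase that comes to 32.8 kcal/mol. And the standard state? The answer is a barrier in free energy (low modes after Grimme, 1 M) above the reactant at its lowest located minimum at ωB97M-V/def2-TZVP//B3LYP-D3(BJ)/def2-SVP in the gas phase that comes to 32.8 kcal/mol.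

One question remains: from where is the count taken? Following the path back from the saddle point gives a second starting point, and from it there is a barrier in electronic energy above the minimum at the reactant end of the path at ωB97M-V/def2-TZVP//B3LYP-D3(BJ)/def2-SVP in the gas phase that comes to 33.1 kcal/mol.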